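A: Could you walk me through how these two molecules join into a ring?

B: Gladly. We begin at the reactant end of the path, with the two molecules as drawn: `c1ccc([CH:1]=[N+:5]=[N-:3])cc1.C[C:9](C)=[S:4]>>C[C:9]1(C)[N:3]=[N:5][C@H:1](c2ccccc2)[S:4]1`. Take the left-hand molecule. C1 carries a phenyl ring and one hydrogen, and it is double-bonded to N5. N5 bears the formal positive charge and is double-bonded in turn to N3, the terminal nitrogen, which bears the formal negative charge. In the other molecule, C9 carries two methyl groups and is double-bonded to S4.

Across the arrow, S4 is bonded to both C1 and C9, N3 is bonded to C9, and N3 and N5 are joined by a double bond. A ring of five atoms stands there: C1, S4, C9, N3 and N5. C1 keeps its phenyl ring and its hydrogen, and C9 keeps both methyl groups. In the product C1 is a stereocentre, drawn with one fixed configuration. Reading the drawing gives the bond list. C1-S4 forms, and N3-C9 forms. C1-N5 drops to a single bond, and S4-C9 drops to a single bond.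

As drawn, from left to right, this step is a 1,3-dipolar cycloaddition of a diazo compound to a thiocarbonyl group.

To read the numbers along the way, two conventions come in. What follows is electronic energy at B3LYP-D3(BJ)/def2-SVP in the gas phase wherever nothing else is named, with each barrier counted from the complex of the two partners. The bond orders are of Wiberg's kind, in the IAO basis.

Now take the pairs C1 with S4 and N3 with C9, the atoms that the new bonds join, in the calculation: 2% into the stretch of the path in which the bonds change, the electronic energy at B3LYP-D3(BJ)/def2-SVP in the gas phase stands at 3.2 kcal/mol above the complex of the two partners; C1-S4 is 2.87 Å long (bond order 0.06), N3-C9 is 2.64 Å long (0.07).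

Where on this path does the transition state lie? The transition state comes at 42% of the stretch of the path in which the bonds change.

And how high does the energy stand there? The climb comes out as an 8.8 kcal/mol barrier in electronic energy above the complex of the two partners at B3LYP-D3(BJ)/def2-SVP in the gas phase. Right beside it stands a 10.3 kcal/mol barrier in electronic energy above the complex of the two partners at ωB97M-V/def2-TZVP//B3LYP-D3(BJ)/def2-SVP in the gas phase.

How far have the bond changes come at this saddle point? Judged by how far the bond changes have come at the transition state, 32% on average (under 40% early, over 60% late), the transition state is early; the per cent of the stretch says where it lies on the way, which is another measure.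

In the calculation, the path runs in one stage.

Then look again at C1-S4 and N3-C9: 98% into the stretch of the path in which the bonds change, the electronic energy at B3LYP-D3(BJ)/def2-SVP in the gas phase stands at 15.4 kcal/mol below the complex of the two partners; C1-S4 is 1.99 Å long (bond order 0.87), N3-C9 is 1.52 Å long (0.94).

Mind that the point at 98% of that stretch is not the path's end: its energy stands 4.4 kcal/mol above the minimum at the product end of the path. The calculation gives a reaction energy of -19.8 kcal/mol in electronic energy between the minima at the two ends of the path at B3LYP-D3(BJ)/def2-SVP in the gas phase. With the geometries unchanged, a better level, ωB97M-V/def2-TZVP, gives this step a reaction energy of -28.4 kcal/mol.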